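In `CO[CH2:8][C@@H:6](C)[O:5][CH:9]=[O:2]>>CO/[CH:8]=[CH:6]\C.[O:5]=[CH:9][OH:2]` the bond H8-O2 has to form, while H8-C8 and C6-O5 have to break. The step drawn here, read from left to right, is an ester pyrolysis (syn elimination of an acid from a carboxylic or carbonic ester).

What is the starting molecule? It is `CO[CH2:8][C@@H:6](C)[O:5][CH:9]=[O:2]`, the formate ester of a secondary alcohol that carries a methoxy group on its neighbouring carbon. C9 is the formyl carbon: it bears one hydrogen, a double bond to O2 and a single bond to O5. O5 links C9 to C6.

What sits at the two carbons of the chain? C6 is a stereocentre. Besides O5 and C8, it bears a methyl group and one hydrogen. C8 is a methylene carbon, bonded to C6, to the oxygen of the methoxy group and to two hydrogens, one of which is H8.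

Which atoms take part in the reacting ring? At the saddle point the reacting atoms form a ring of six atoms: H8, C8, C6, O5, C9 and O2. The methoxy group on C8, the methyl group on C6 and the hydrogen on C9 stand outside this ring.

What is new in the two products? One product is `C/[CH:6]=[CH:8]\OC`, an enol ether. C8-C6 rises to a double bond. C8 now bears the methoxy group and one hydrogen, C6 the methyl group and one hydrogen, and the two groups are drawn cis. The other product is formic acid, `[O:5]=[CH:9][OH:2]`. O5-C9 rises to a double bond and C9-O2 drops to a single bond. O5 is now the carbonyl oxygen, and O2 is a hydroxyl oxygen bearing the former H8.

Counted from the reactant at its lowest located minimum; in this class one molecule passes through the saddle point; all at B3LYP-D3(BJ)/def2-SVP in the gas phase, the geometries and harmonic frequencies too. Vibrations keep half a quantum each even at absolute zero: the zero-point energy; its change on the way to the saddle point goes into the barrier. The barrier goes from 47.0 kcal/mol in electronic energy to 41.9 kcal/mol with zero-point energy: by -5.1 kcal/mol. Four in five of 208 counted reactions of the class show a correction from -5.1 kcal/mol to -4.2 kcal/mol, median -4.7 kcal/mol. What to try on a further reaction of the class: take off 4.7 kcal/mol, allow a margin of 0.5 kcal/mol; at least four cases in five stayed inside that. For this reaction the median correction gives 42.3 kcal/mol, the computed barrier 41.9 kcal/mol: a gap of 0.4 kcal/mol, inside the margin.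

How often such an estimate holds was counted on some computed cases of the class; for further cases it may hold less often.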